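`[Pd+:1](<-[OH:3][B-:4]([c:2]1ccc(F)cc1)(O)O)(<-[P:6](C1CCCCC1)(C1CCCCC1)C1CCCCC1)[c:5]1c2c(c(n[nH]2)[C@@H]2O[C@H](CO)[C@H]([C@H]2O)O)ncn1`

The two aryl groups of this step sit on different atoms: the fluorophenyl ring is bonded to boron B4 through C2, and the fused heteroaryl ring system is bonded to palladium Pd1 through C5. That ring system holds four nitrogens and carries a sugar ring with two hydroxyl groups and a hydroxymethyl group. Here is the step: `[Pd+:1](<-[OH:3][B-:4]([c:2]1ccc(F)cc1)(O)O)(<-[P:6](C1CCCCC1)(C1CCCCC1)C1CCCCC1)[c:5]1c2c(c(n[nH]2)[C@@H]2O[C@H](CO)[C@H]([C@H]2O)O)ncn1>>[Pd:1]([c:5]1c2c(ncn1)c([C@@H]1O[C@H](CO)[C@@H](O)[C@H]1O)n[nH]2)(<-[OH:3][B:4](O)O)([c:2]1ccc(cc1)F)<-[P:6](C1CCCCC1)(C1CCCCC1)C1CCCCC1`. The change drawn is a transmetalation from a bound boronate. What does palladium hold besides its aryl group? The phosphine is tricyclohexylphosphine, bound through P6. The hydroxyl oxygen O3 gives its electrons to Pd1 and is bonded to B4, which also carries two hydroxyl groups. In the drawing Pd1 bears a positive charge and B4 a negative one. This is a single step of the cycle, from a complex treated as already formed. At the start C2 is bound to B4 and already reaches the fourth site on Pd1. The bond Pd1-C2 is completed, and C2-B4 is lost. OrbMol v2 (a neural network potential) gave the energies and coordinates.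

The forecaster looked at this drawing and saw a cationic palladium centre paired with an anionic borate, held together through O3, with the electron-rich ipso carbon already leaning on the metal. The ring of Pd1, O3, B4 and C2 looked preorganized and the carbon-boron bond polarized by the borate charge, so the forecaster expected little reorganization and a modest barrier, mostly the cost of tilting the aryl plane until the sigma bond rather than the ring pi cloud pointed at Pd1. The phosphine opposite C2 seemed likely to hold the forming bond somewhat long and push the barrier up a little. Collapse of an ion-pair-like start to a neutral diaryl complex with neutral boric acid, along with the relaxation of B4 to a planar geometry, promised a strongly downhill step in the gas phase. Against that gain, the forecaster weighed C2 and P6 ending up opposite each other and O3 becoming a weaker donor. The saddle point was pictured as early to middling, with the forming bond only somewhat above its final length and the breaking bond clearly stretched.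

What did the calculation find? The scale is gas-phase electronic energy, from the first minimum, except where stated. The step climbs over a barrier of 12.5 kcal/mol in electronic energy. The path was followed from one starting conformer. The guess for the barrier in electronic energy, 9.0 kcal/mol, lay 3.5 kcal/mol too low. Thermal corrections give 11.1 kcal/mol as the free energy of activation at 298 K (Grimme's treatment of low modes). The profile also holds a barrier of 18.7 kcal/mol in electronic energy for the way back. And where does the step end? The second minimum sits 6.2 kcal/mol below the first in electronic energy, and the free energy of the step at 298 K comes to -6.9 kcal/mol. The guess of -19.0 kcal/mol for end minus start in electronic energy ended up 12.8 kcal/mol too low. The potential imitates ωB97M-V with def2-TZVPD. What does the top look like? At the top C2 stands opposite P6, and O3 opposite C5. How far along is the aryl transfer there? Pd1-C2 reads 2.15 Å at the top, against 2.31 Å at the outset and 2.04 Å at the finish. For the forming bond at the transition state the guess was 2.20 Å, 0.05 Å too long. C2-B4 passes from 1.66 Å at the outset to 1.98 Å at the top. For the breaking bond at the saddle point the forecast came to 1.85 Å, 0.13 Å too short. What happens at boron as its aryl group leaves? The total of the angles between the oxygens at B4 goes from 329° at the outset to 342° at the top and to 360° at the finish. At the top B4-O3 is 1.49 Å; it is 1.56 Å at the outset and 1.40 Å at the finish. And the other bonds on the metal? Pd1-C5 is 1.96 Å at the outset, 1.96 Å at the top and 1.95 Å at the finish, and at the top Pd1-P6 comes to 2.34 Å; it is 2.26 Å at the outset and 2.42 Å at the finish.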